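Question: what barrier and what reaction energy does this ring opening have at each of the three levels of theory applied to it? In `O=[C:6]1[CH:8]=[CH:1][C@H:5]1c1ccco1` the furyl group sits on C5, and the carbonyl oxygen sits on C6, the direct neighbour of C5. C8 and C1 carry the double bond of the ring and bear one hydrogen each, while C5 bears one hydrogen beside its furyl group. The drawn carbocycle has four members. The whole step reads `O=[C:6]1[CH:8]=[CH:1][C@H:5]1c1ccco1>>O=[C:6]=[CH:8]/[CH:1]=[CH:5]\c1ccco1`. C6-C5 breaks, and this is the one bond that is lost. C6-C8 rises to a double bond. C1-C5 rises to a double bond. C8-C1 drops to a single bond. The furyl group stays on C5, and the oxygen stays on C6, which now ends the open chain. As drawn, from left to right, this step is an electrocyclic ring opening of a cyclobutenone to a vinylketene.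

The saddle point and the minima on both sides were optimised at B3LYP-D3(BJ)/def2-SVP, and each other level is a single point on those structures. Two questions are open: how high is the barrier at each level, and what reaction energy goes with it? Unless the sentence names something else, read every energy as electronic energy at B3LYP-D3(BJ)/def2-SVP in the gas phase and every barrier as measured from the minimum at the reactant end of the path. At the geometry's own level, the ring opening has a barrier that comes to 24.3 kcal/mol above the minimum at the reactant end of the path, in electronic energy at B3LYP-D3(BJ)/def2-SVP in the gas phase. For the two ends of the step, the calculation gives a reaction energy that comes to -12.6 kcal/mol between the minima at the two ends of the path, in electronic energy at B3LYP-D3(BJ)/def2-SVP in the gas phase.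

Now the functional changes and the basis set stays. On this footing the ring opening has a barrier that comes to 30.4 kcal/mol above the minimum at the reactant end of the path, in electronic energy at ωB97X-D/def2-SVP//B3LYP-D3(BJ)/def2-SVP in the gas phase. The two ends of the step are separated by a reaction energy that comes to -6.2 kcal/mol between the minima at the two ends of the path, in electronic energy at ωB97X-D/def2-SVP//B3LYP-D3(BJ)/def2-SVP in the gas phase. In electronic energy in the gas phase, the change from B3LYP-D3(BJ)/def2-SVP to ωB97X-D/def2-SVP//B3LYP-D3(BJ)/def2-SVP raises the barrier, counted from the minimum at the reactant end of the path, by 6.1 kcal/mol.

Now the functional stays and the basis set changes. With this pairing, the same saddle point gives a barrier that comes to 29.7 kcal/mol above the minimum at the reactant end of the path, in electronic energy at ωB97X-D/6-311+G(d,p)//B3LYP-D3(BJ)/def2-SVP in the gas phase. For the two ends, the single points yield a reaction energy that comes to -6.2 kcal/mol between the minima at the two ends of the path, in electronic energy at ωB97X-D/6-311+G(d,p)//B3LYP-D3(BJ)/def2-SVP in the gas phase. In electronic energy in the gas phase, the change from B3LYP-D3(BJ)/def2-SVP to ωB97X-D/6-311+G(d,p)//B3LYP-D3(BJ)/def2-SVP raises the barrier, counted from the minimum at the reactant end of the path, by 5.4 kcal/mol.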